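A forecaster who has only the structures would begin with the ring that two such molecules could close. The reaction in question is `C[C:6](=[CH2:1])[C:9](Cl)=[CH2:3].FC[CH:2]=[O:7]>>C[C:6]1=[C:9](Cl)[CH2:3][O:7][C@H:2](CF)[CH2:1]1`. The step drawn here, read from left to right, is a hetero-Diels-Alder reaction of a diene with a heterodienophile. Partner A is `[CH2:1]=[C:6](C)[C:9](=[CH2:3])Cl`, which bears C1, C3, C6 and C9, and partner B is `[O:7]=[CH:2]CF`, which bears C2 and O7. In partner A, C1 and C3 are the methylene ends, C6 carries the methyl group and C9 carries the chlorine. In partner B, C2 is the carbonyl carbon with the fluoromethyl group on it, and O7 is the carbonyl oxygen. Two bonds form, C1-C2 and C3-O7, and they close the six-membered ring of the product `C[C:6]1=[C:9](Cl)[CH2:3][O:7][C@H:2](CF)[CH2:1]1`. Along the way C6-C9 rises to a double bond, C1-C6 and C9-C3 drop to single bonds, and C2-O7 drops to a single bond.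

The forecaster reasoned that the fluoromethyl group would make C2 strongly electrophilic. It expected C1 to be enriched by the methyl group on C6 and to bond readily to C2. The forecaster thought that O7 would be the nucleophilic end of its bond, and that C3 would be modestly electron poor beside the chlorine-bearing C9. The C3-O7 distance should therefore stay clearly longer than C1-C2 at the transition state. The forecaster reasoned that the strong carbonyl pi bond would weigh against the step, and that the electron-poor aldehyde would ease it somewhat. It concluded that one bond part made and the other still long would mean a central transition state.

The calculation locates an exo transition state, in which the reacting atoms form a ring of six atoms, with a single imaginary frequency of 542i cm-1. Over the whole path, along the path the bonds change in one stage. The optimised saddle point has C1-C2 at 2.03 Å at the transition state. The forecast of 2.05 Å for C1-C2 is 0.02 Å longer than the calculated value and counts as a hit. The second new contact comes in with C3-O7 at 2.08 Å. The forecast of 2.45 Å for C3-O7 is 0.37 Å longer than the calculated value. In the finished ring the computed structure has C1-C2 at 1.52 Å at the product end of the path and C3-O7 at 1.41 Å. Of the stretching of the two forming bonds in the imaginary mode, C1-C2 makes up 67%.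

The next question is how far the bonds have come, and here by bond order is meant the Wiberg bond order in the IAO basis, by charge the IAO charge, at B3LYP-D3(BJ)/def2-SVP. The two new contacts carry a bond order of 0.47 for C1-C2 at the transition state and a bond order of 0.33 for C3-O7. Within partner A the same structure shows a bond order of 1.33 for C6-C9, a bond order of 1.39 for C1-C6 and a bond order of 1.50 for C9-C3, and the carbonyl of partner B shows a bond order of 1.44 for C2-O7. The two forming bonds have made 40% of their change in bond order on average, and the pair has a synchronicity of 0.83 at the transition state. As for the place of the saddle point on the path, the blind forecast that the transition state would be central holds: the transition state is central.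

The frontier orbitals of the separate partners come next. Partner A has the HOMO of partner A at -6.7 eV at B3LYP-D3(BJ)/def2-SVP, and partner B has the LUMO of partner B at -1.3 eV at B3LYP-D3(BJ)/def2-SVP. The gap from the HOMO of partner A to the LUMO of partner B at B3LYP-D3(BJ)/def2-SVP, 5.4 eV, is smaller than the gap from the HOMO of partner B to the LUMO of partner A at B3LYP-D3(BJ)/def2-SVP, 6.6 eV. At the saddle point, partner A has given up 0.23 e of charge at the transition state, and partner B has taken up 0.23 e of charge at the transition state.

Now the energies, for which unless the sentence names something else, read every energy as electronic energy at ωB97M-V/def2-TZVP on geometries from B3LYP-D3(BJ)/def2-SVP in the gas phase and every barrier as measured from the separated molecules. Across the whole step the calculation gives a -32.2 kcal/mol reaction energy between the separate, relaxed molecules of the two sides, in electronic energy at ωB97M-V/def2-TZVP//B3LYP-D3(BJ)/def2-SVP in the gas phase. At the saddle point, the electronic distortion energy of partner A at B3LYP-D3(BJ)/def2-SVP in the gas phase, 24.0 kcal/mol, is larger than that of partner B, 14.3 kcal/mol. Opposite these costs stands an electronic interaction energy of -21.3 kcal/mol between the two distorted partners at the transition state at B3LYP-D3(BJ)/def2-SVP in the gas phase. The climb itself appears first as a 17.1 kcal/mol barrier above the separated molecules, in electronic energy at B3LYP-D3(BJ)/def2-SVP in the gas phase. At the reference level it comes out as a 23.4 kcal/mol barrier above the separated molecules, in electronic energy at ωB97M-V/def2-TZVP//B3LYP-D3(BJ)/def2-SVP in the gas phase. The blind forecast of 27.0 kcal/mol for the barrier in electronic energy above the separated molecules at ωB97M-V/def2-TZVP//B3LYP-D3(BJ)/def2-SVP in the gas phase lies 3.6 kcal/mol over the calculated value.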